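`COC(OC)[c:7]1[n:1][n:3][n:5](-c2ccccc2)[n:4]1`

C7-N1 and N5-N3 are the two bonds that have to break, and no bond forms between atoms that were apart in the starting material. The two broken bonds share no atom, and both lie in the same ring. Written out with labels, the reaction is `COC(OC)[c:7]1[n:1][n:3][n:5](-c2ccccc2)[n:4]1>>COC(OC)[C:7]#[N+:4][N-:5]c1ccccc1.[N:1]#[N:3]`.

The starting material is `COC(OC)c1nnn(-c2ccccc2)n1`, or with its ring atoms labelled, `COC(OC)[c:7]1[n:1][n:3][n:5](-c2ccccc2)[n:4]1`. It is a tetrazole, a five-membered ring of one carbon and four nitrogens. Going round the ring from the carbon, the atoms run C7, N1, N3, N5, N4 and back to C7. So C7 has N1 and N4 as its ring neighbours, and N5 has N3 and N4 as its ring neighbours. Two groups hang on this ring. C7 carries a dimethoxymethyl group, which is one carbon bearing two methoxy groups and a hydrogen. N5 carries a phenyl group. N1, N3 and N4 carry no group at all.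

One molecule goes in and two come out, and no other reagent is drawn. The piece cut from the ring is the pair N1 and N3, which leaves as `N#N`, drawn with a triple bond between these two atoms. What remains is the open chain C7, N4, N5, and that product is the nitrile imine `COC(C#[N+][N-]c1ccccc1)OC`. Its labelled form is `COC(OC)[C:7]#[N+:4][N-:5]c1ccccc1`. In this chain the link C7-N4 is drawn as a triple bond, N4 has a formal plus charge and N5 a formal minus charge. The dimethoxymethyl group stays on C7, at one end of the chain. The phenyl group stays on N5, at the other end. N4 sits in the middle and carries no group.

This reaction's class has a card, which rests on 39 reactions of our own computing; each is, as drawn, a loss of dinitrogen from a 2,5-disubstituted tetrazole to a nitrile imine, and has a path that joins its two ends; all of them have an acceptor group, an alkyl group or a substituted alkyl group as their varied group; the same holds of this reaction, which is not one of them. The level is ωB97M-V/def2-TZVP//B3LYP-D3(BJ)/def2-SVP in the gas phase, the energies are electronic, and a barrier counts from the minimum at the reactant end of the path. The card's barriers have a median of 51.5 kcal/mol, which is the card's estimate for this reaction; eight of ten lie between 45.7 kcal/mol and 52.9 kcal/mol. As an estimate for a member left out, the median of the others has a mean absolute error of 2.3 kcal/mol; for 79% of the members it lies within two kcal/mol. Computed for this reaction itself, the barrier is 47.5 kcal/mol. This barrier lies inside the span in which eight of ten of the card's barriers lie. The estimate came out 4.0 kcal/mol too high, a miss larger than the card's mean error of 2.3 kcal/mol. At the saddle point, C7-N1: between 1.78 Å and 1.83 Å in eight of ten of the card's reactions, 1.81 Å in their median, which is the estimate, 1.76 Å in the calculation, 0.05 Å apart; N5-N3: between 2.13 Å and 2.26 Å in eight of ten of the card's reactions, 2.16 Å in their median, which is the estimate, 2.25 Å in the calculation, 0.09 Å apart. The saddle point is late, judged by how far the bond changes have come.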